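The question is where the silyl group of `C[Si](C)(C)C1=CC=C[C@@H]1[SiH3]` can shift around the ring, and how high the barrier is on each path.

In `C[Si](C)(C)[C:4]1=[CH:8][CH:6]=[CH:9][C@@H:2]1[SiH3:5]` the silyl group, Si5, sits on C2, the one saturated carbon of the ring, which also carries a hydrogen. C2 has two ring neighbours. C4 bears the trimethylsilyl group and is doubly bonded to C8. C9 bears a hydrogen and is doubly bonded to C6. C6 and C8 each bear a hydrogen and are joined to one another by a single bond. C4 and C9 are thus the two ends of the diene, and both stand next to the carbon that holds Si5.

Two paths leave this structure. Path 2 is `C[Si](C)(C)[C:4]1=[CH:8][CH:6]=[CH:9][C@@H:2]1[SiH3:5]>>C[Si](C)(C)[C@@:4]1([SiH3:5])[CH:8]=[CH:6][CH:9]=[CH:2]1`. Here Si5-C4 forms and Si5-C2 breaks. C2-C9 rises to a double bond, C8-C6 rises to a double bond, and C4-C8 and C6-C9 each drop to a single bond. The product, `C[Si](C)(C)[C:4]1([SiH3:5])[CH:8]=[CH:6][CH:9]=[CH:2]1`, has both silicon groups on C4. Path 1 is `C[Si](C)(C)[C:4]1=[CH:8][CH:6]=[CH:9][C@@H:2]1[SiH3:5]>>C[Si](C)(C)[C:4]1=[CH:2][C@@H:9]([SiH3:5])[CH:6]=[CH:8]1`. Here Si5-C9 forms and Si5-C2 breaks. C2-C4 and C6-C8 rise to double bonds, and C9-C6 and C8-C4 drop to single bonds. The product, `C[Si](C)(C)[C:4]1=[CH:2][C@@H:9]([SiH3:5])[CH:6]=[CH:8]1`, keeps the trimethylsilyl group on C4, now doubly bonded to C2, and carries the silyl group on C9. Both paths break the same bond to silicon and differ in the carbon that receives the group.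

The forecaster reasoned that both transition states would hold silicon between C2 and the terminus over the same delocalised ring, so any difference should come from the group on the terminus. At C4 the incoming silicon would meet the trimethylsilyl group, and C4 would have to become a carbon carrying two silicon atoms. At C9 the silicon would meet only a hydrogen, and the trimethylsilyl group would stay on a diene carbon. The forecaster expected that path 1 would have the lower barrier, and it guessed a figure for the gap.

Energies enter here: barriers are counted from the reactant at its lowest located minimum; unless something else is named they are given in electronic energy, in the gas phase, at ωB97M-V/def2-TZVP//B3LYP-D3(BJ)/def2-SVP. On the choice of terminus, the blind forecast that path 1 would have the lower barrier does not hold: the barrier in electronic energy above the reactant at its lowest located minimum at ωB97M-V/def2-TZVP//B3LYP-D3(BJ)/def2-SVP in the gas phase on path 2, 10.4 kcal/mol, is lower than that on path 1, 12.6 kcal/mol. The blind forecast of 3.0 kcal/mol for the gap by which path 1 would lie below the other, both barriers taken in electronic energy above the reactant at its lowest located minimum at ωB97M-V/def2-TZVP//B3LYP-D3(BJ)/def2-SVP in the gas phase, came out 5.2 kcal/mol too large.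

The transition states come next. Begin with path 2: Si5-C4 at the transition state of path 2, 2.18 Å, is longer than Si5-C2, 2.11 Å. How far have these bonds come? By bond order is meant the Wiberg bond order in the IAO basis, at B3LYP-D3(BJ)/def2-SVP. On that measure, Si5-C4 has covered 46% of the way to its product bond order at the transition state of path 2, and Si5-C2 has covered 44% of the way to its product bond order.

The optimised saddle point of the other path has its own pair of bonds to Si5: Si5-C9 at the transition state of path 1, 2.14 Å, and Si5-C2, 2.16 Å, are about the same. Si5-C9 has covered 52% of the way to its product bond order at the transition state of path 1, and Si5-C2 has covered 51% of the way to its product bond order. As to where the saddle points stand, the transition state is central in both paths.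

Now the verdict on the two paths: path 2 is favoured over path 1, of the paths computed, and the barrier in electronic energy above the reactant at its lowest located minimum at ωB97M-V/def2-TZVP//B3LYP-D3(BJ)/def2-SVP in the gas phase of path 1 lies 2.2 kcal/mol above that of path 2.

What sets the two transition states apart? The bond that both paths break can be compared directly: Si5-C2 at the transition state of path 1, 2.16 Å, is longer than that bond at the transition state of path 2, 2.11 Å. For the same bond, the share of its change in bond order that Si5-C2 has made at the transition state of path 2, 44%, is smaller than that at the transition state of path 1, 51%.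

The products differ as well: the reaction energy in electronic energy between the separate, relaxed molecules of the two sides at ωB97M-V/def2-TZVP//B3LYP-D3(BJ)/def2-SVP in the gas phase on path 2, -4.4 kcal/mol, is lower than that on path 1, 0.8 kcal/mol.

Last comes the level of the geometries: the barrier in electronic energy above the reactant at its lowest located minimum at B3LYP-D3(BJ)/def2-SVP in the gas phase on path 1, 14.5 kcal/mol, is higher than that on path 2, 12.5 kcal/mol.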